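`FC(F)[C:2]#[N+:1][S-:9].C[C:5](C)=[CH:7]c1ccoc1>>C[C:5]1(C)[C:2](C(F)F)=[N:1][S:9][C@H:7]1c1ccoc1`

`FC(F)[C:2]#[N+:1][S-:9].C[C:5](C)=[CH:7]CC#N>>C[C:5]1(C)[C:2](C(F)F)=[N:1][S:9][C@H:7]1CC#N`

As drawn, from left to right, either reaction is a 1,3-dipolar cycloaddition of a nitrile sulfide to an alkene.

Same in both: the nitrile sulfide and the reacting core of the alkene. The nitrile sulfide is the chain C2, N1, S9. C2 carries a difluoromethyl group and is triple-bonded to N1; N1 has the formal positive charge, and S9, at the other end, has the formal negative one. In the alkene, C5 is double-bonded to C7. C5 carries two methyl groups, and C7 carries one hydrogen plus the varied group.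

Two bonds form in each reaction, C2-C5 and S9-C7, and no bond is drawn as breaking. C5-C7 drops to a single bond. C2-N1, triple in the reactant, is drawn double in the product.

The one change is the group on C7, an atom that picks up a new bond, so the varied group sits directly on a reacting atom. In the 3-furyl member, that group is a furan ring, joined to C7 through a ring carbon that is not next to the ring oxygen. In the cyanomethyl member, it is a methylene carbon bonded to C7, with a cyano group on that methylene.

Each product is a five-membered ring of three carbons, one nitrogen and one sulfur, with the nitrogen and sulfur bonded to each other. In it, C5 keeps the two methyl groups, C2 keeps the difluoromethyl group, and C7 is a stereocentre, drawn as one configuration.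

Which barrier is the lower is said only for gaps over 1.0 kcal/mol; no structure is optimised anew for either level: the geometries are those of B3LYP-D3(BJ)/def2-SVP; all barriers here are electronic energies in the gas phase; for either member a barrier is the height above the separated molecules.

At M06-2X/def2-TZVP the calculation gives 10.2 kcal/mol for the 3-furyl member and 9.2 kcal/mol for the cyanomethyl member: 1.0 kcal/mol apart, and so too close to call.

The 3-furyl member comes to a barrier of 9.2 kcal/mol at ωB97M-V/def2-TZVP, the cyanomethyl member to one of 8.1 kcal/mol; the cyanomethyl member's is the lower by 1.1 kcal/mol.

The change from M06-2X/def2-TZVP to ωB97M-V/def2-TZVP moves the 3-furyl member's barrier by -1.0 kcal/mol and the cyanomethyl member's by -1.1 kcal/mol; taken as the cyanomethyl member's barrier less the 3-furyl member's, the gap is -1.0 kcal/mol at M06-2X/def2-TZVP and -1.1 kcal/mol at ωB97M-V/def2-TZVP, a move of 0.1 kcal/mol.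

For the 1,039 pairs counted in this class, which 586 reactions make up, a barrier's move has a median size of 1.3 kcal/mol, a gap's move one of 0.3 kcal/mol, and eight of ten gaps move by no more than 0.5 kcal/mol; where the gap is called at M06-2X/def2-TZVP, in 696 pairs, the order holds at ωB97M-V/def2-TZVP in 641, turns in none and is too close to call in 55; the count holds this pair too.

Where a further pair of the class comes in, the gap at ωB97M-V/def2-TZVP is usually found within 0.5 kcal/mol of the gap at M06-2X/def2-TZVP; against a gap's 0.3 kcal/mol, a barrier's own median move is 1.3 kcal/mol: twice as much or more; what is counted is how the change of level carries through a pair, not the error of either level.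

For this pair the gap's move is 0.1 kcal/mol: within the 0.5 kcal/mol of eight in ten; too close to call at M06-2X/def2-TZVP, the pair's order is called at ωB97M-V/def2-TZVP: the cyanomethyl member has the lower barrier.

How often such an estimate holds was counted on some computed cases of the class; for further cases it may hold less often.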